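The ethyl member: `CC[C:4]1=[C:2](F)[C:7](=[O:3])[C:6](=[O:1])[O:5]1>>CC[C:4]([C:2](F)=[C:7]=[O:3])=[O:5].[C-:6]#[O+:1]`. The 4-(methoxycarbonyl)phenyl member: `COC(=O)c1ccc([C:4]2=[C:2](F)[C:7](=[O:3])[C:6](=[O:1])[O:5]2)cc1>>COC(=O)c1ccc([C:4]([C:2](F)=[C:7]=[O:3])=[O:5])cc1.[C-:6]#[O+:1]`. As drawn, from left to right, either reaction is a loss of carbon monoxide from a furan-2,3-dione to an alpha-oxoketene.

The single change between the two structures is the group on C4: an ethyl group in the ethyl member, a 4-(methoxycarbonyl)phenyl group in the 4-(methoxycarbonyl)phenyl member. The aryl group is a benzene ring joined to C4 through one ring carbon, with a methyl ester group at the para position of that ring. Each reactant is a furan-2,3-dione, a five-membered ring of four carbons and one oxygen. Around the ring run C4, C2, C7, C6 and O5, with a double bond between C4 and C2, fluorine on C2, and the carbonyl oxygens O3 on C7 and O1 on C6. In both members two bonds break, O5-C6 and C6-C7, and no bond forms between separate atoms. These two breaks remove C6 from the ring, and C6 leaves with O1 as carbon monoxide, drawn with a triple bond. In the remaining chain, O5-C4 rises to a double bond, C2-C4 drops to a single bond and C7-C2 rises to a double bond. The organic product has a ketone at C4, joined to C2, which carries the fluorine and belongs to a ketene unit with C7 and O3. C4 is bonded to O5, one end of the breaking O5-C6 bond, and is itself an end of neither breaking bond.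

The energies at both levels rest on the geometries optimised at B3LYP-D3(BJ)/def2-SVP; all barriers here are electronic energies in the gas phase; no lower barrier is named where the two lie within 1.0 kcal/mol; both members' barriers are counted from the reactant at its lowest located minimum. At B3LYP-D3(BJ)/def2-SVP the calculation gives 31.8 kcal/mol for the ethyl member and 35.9 kcal/mol for the 4-(methoxycarbonyl)phenyl member; between the two lies a gap of 4.1 kcal/mol, the ethyl member being the lower. The ethyl member comes to a barrier of 28.2 kcal/mol at B3LYP-D3(BJ)/def2-TZVP, the 4-(methoxycarbonyl)phenyl member to one of 32.0 kcal/mol; between the two lies a gap of 3.8 kcal/mol, the ethyl member being the lower. The change from B3LYP-D3(BJ)/def2-SVP to B3LYP-D3(BJ)/def2-TZVP moves the ethyl member's barrier by -3.6 kcal/mol and the 4-(methoxycarbonyl)phenyl member's by -3.9 kcal/mol: the gap (the 4-(methoxycarbonyl)phenyl member's barrier less the ethyl member's) goes from +4.1 kcal/mol to +3.8 kcal/mol and so moves by 0.3 kcal/mol. Over 345 counted pairs, made of 238 reactions of this class, by size, the median move is 3.4 kcal/mol for a barrier and 0.2 kcal/mol for a gap, and eight gaps of ten move by 0.7 kcal/mol or less; counted over the 196 pairs whose gap is called at B3LYP-D3(BJ)/def2-SVP: the same order at B3LYP-D3(BJ)/def2-TZVP in 179, the other order in none, too close to call in 17; this pair is among those counted. If a further pair of this class is in question, the estimate of the gap at B3LYP-D3(BJ)/def2-TZVP is the gap at B3LYP-D3(BJ)/def2-SVP, to within 0.7 kcal/mol in eight cases of ten; against a gap's 0.2 kcal/mol, a barrier's own median move is 3.4 kcal/mol: twice as much or more; these numbers leave aside how near either level comes to the truth. With 0.3 kcal/mol, the move of this pair's gap lies within the 0.7 kcal/mol that eight of ten keep; the ethyl member has the lower barrier at B3LYP-D3(BJ)/def2-SVP and at B3LYP-D3(BJ)/def2-TZVP alike: the order holds.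

How often such an estimate holds was counted on some computed cases of the class; for further cases it may hold less often.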